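We begin with the ring of reacting atoms at the saddle point of `CC(=O)[CH:8]=[N+:3]=[N-:9].CO[C:5]#[C:4]C>>CO[C:5]1=[C:4](C)[C@H:8](C(C)=O)[N:3]=[N:9]1`: it has five atoms, C8, N3, N9, C5 and C4. The step drawn here, read from left to right, is a 1,3-dipolar cycloaddition of a diazo compound to an alkyne.

Let us read the partners off the drawing. In `CC(=O)[CH:8]=[N+:3]=[N-:9]`, C8 carries a hydrogen and the acetyl group and is double-bonded to N3, and N3 is bonded to the terminal N9. In `CO[C:5]#[C:4]C`, a triple bond joins C5, which carries the methoxy group, to C4, which carries the methyl group. Two bonds form: C8-C4 and N9-C5. C8-N3 drops to a single bond, and C4-C5, triple on the left, stands as a double bond in `CO[C:5]1=[C:4](C)[C@H:8](C(C)=O)[N:3]=[N:9]1`. At the saddle point the carbonyl group on C8 is s-trans, with its oxygen on the side of its bond to C8 away from the double bond C8-N3.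

We work with one set of geometries: the saddle point and the minima on both sides are optimised at B3LYP-D3(BJ)/def2-SVP, and each other level is a single point on those geometries. Our questions are plain. How high is the barrier at the geometries' own level? What do the other two levels give for this one saddle point? How far does each of them stand from the geometries' own level?

What follows is electronic energy at B3LYP-D3(BJ)/def2-SVP in the gas phase, with each barrier counted from the separated molecules, wherever nothing else is named. Our two molecules face a 16.5 kcal/mol barrier in electronic energy above the separated molecules at B3LYP-D3(BJ)/def2-SVP in the gas phase. On the same geometries, the next level gives a 23.2 kcal/mol barrier in electronic energy above the separated molecules at B3LYP/6-31G(d)//B3LYP-D3(BJ)/def2-SVP in the gas phase. The remaining level gives a 24.1 kcal/mol barrier in electronic energy above the separated molecules at ωB97X-D/def2-TZVP//B3LYP-D3(BJ)/def2-SVP in the gas phase.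

Now we turn to the far end of the path, where the product stands against the two reactants. The calculation arrives at a reaction energy that comes to -56.4 kcal/mol in electronic energy between the separate, relaxed molecules of the two sides at B3LYP-D3(BJ)/def2-SVP in the gas phase. The next level has a reaction energy that comes to -52.1 kcal/mol in electronic energy between the separate, relaxed molecules of the two sides at B3LYP/6-31G(d)//B3LYP-D3(BJ)/def2-SVP in the gas phase. The remaining level has a reaction energy that comes to -56.6 kcal/mol in electronic energy between the separate, relaxed molecules of the two sides at ωB97X-D/def2-TZVP//B3LYP-D3(BJ)/def2-SVP in the gas phase.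

Back at the saddle point, we set each barrier beside the one at the geometries' own level, in the same order. From B3LYP-D3(BJ)/def2-SVP to B3LYP/6-31G(d)//B3LYP-D3(BJ)/def2-SVP the barrier, counted from the separated molecules, rises by 6.7 kcal/mol; both barriers are in electronic energy in the gas phase. Then comes the other level: from B3LYP-D3(BJ)/def2-SVP to ωB97X-D/def2-TZVP//B3LYP-D3(BJ)/def2-SVP the barrier, counted from the separated molecules, rises by 7.6 kcal/mol; both barriers are in electronic energy in the gas phase.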